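`CO[C:5]([CH:7]=[CH2:2])=[CH2:9].O=C1C=C(F)C(=O)[CH:6]=[CH:1]1`

The ring of six reacting atoms, C2, C7, C5, C9, C6 and C1, belongs to this reaction: `CO[C:5]([CH:7]=[CH2:2])=[CH2:9].O=C1C=C(F)C(=O)[CH:6]=[CH:1]1>>CO[C:5]1=[CH:7][CH2:2][C@H:1]2C(=O)C=C(F)C(=O)[C@H:6]2[CH2:9]1`.

The step drawn here, read from left to right, is a Diels-Alder reaction.

Which molecules enter? The diene `[CH2:2]=[CH:7][C:5](=[CH2:9])OC` is an open chain of four carbons, C2, C7, C5 and C9, with double bonds C2-C7 and C5-C9. The dienophile `O=C1[CH:1]=[CH:6]C(=O)C(F)=C1` is a quinone ring of six carbons with two carbonyl groups and one fluorine, and its ring double bond C1-C6 is the one that reacts.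

What comes out? One molecule, `CO[C:5]1=[CH:7][CH2:2][C@H:1]2C(=O)C=C(F)C(=O)[C@H:6]2[CH2:9]1`, with two six-membered rings that share C1-C6.

Which bonds are new? C2-C1 forms and C9-C6 forms, each joining a chain end to a ring carbon.

Which bonds are lost? No pair of atoms comes apart. C2-C7 drops to a single bond, C5-C9 drops to a single bond and C1-C6 drops to a single bond, and C7-C5 rises to a double bond.

What sits at the reacting atoms? C5 carries the methoxy group. C1 and C6 each bear one hydrogen and are stereocentres in the product. The fluorine stands on a ring carbon outside the six reacting atoms, two bonds from C6. The bond C9-C6 joins the chain end beside C5 to the ring carbon on the fluorine's side.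

Throughout this class two molecules become one; the two reaction energies told here are taken between the separate, relaxed molecules of the two sides, as the product side's energy less the reactant side's; energies, geometries and harmonic frequencies alike come from B3LYP-D3(BJ)/def2-SVP, gas phase.

This step's reaction energy is -44.2 kcal/mol in electronic energy and -39.2 kcal/mol with zero-point energy: a correction of +5.0 kcal/mol.

Every vibration keeps some energy even at absolute zero, its zero-point energy; two molecules end as one, so free motion has turned into further vibrations, and the product side holds more zero-point energy.

Whatever the class, over 22,029 computed steps in which two molecules become one, the largest with 28 non-hydrogen atoms, around a median of +4.5 kcal/mol, four in five of the corrections lie from +3.4 kcal/mol to +5.6 kcal/mol; for a step whose class is not counted, that gives: electronic reaction energy plus 4.5 kcal/mol, margin 1.1 kcal/mol. That margin comes from the classes counted, most of them cycloadditions, and holds less often outside them.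

For the 4,083 steps counted in this class alone the correction has a median of +5.1 kcal/mol and spans +3.6 kcal/mol to +5.6 kcal/mol in four cases of five; this step's own correction lies inside that range.

The class's rule gives a further step's reaction energy with zero-point energy as its electronic reaction energy plus 5.1 kcal/mol, give or take 1.5 kcal/mol (how far that range reaches from its median); the two margins come from how far the corrections scatter; the error of the level itself is in neither.

Here the rule by the count of molecules yields -39.7 kcal/mol and the calculation -39.2 kcal/mol: a gap of 0.5 kcal/mol, inside that rule's margin of 1.1 kcal/mol.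

By the class's median, -44.2 kcal/mol plus 5.1 kcal/mol, the estimate for this step is -39.1 kcal/mol: a gap of 0.1 kcal/mol to the computed -39.2 kcal/mol, inside the class's margin of 1.5 kcal/mol; here the class's rule comes nearer.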